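At the transition state of this step, which bond has come furthest?

Let us begin with the drawing, because everything we ask comes from it: `[CH2:9]=[O+:1][O-:3].C1CCC(C2CC2)([OH:4])C1>>C1CCC(C2CC2)([O:4][CH2:9][O:1][OH:3])C1`. The step drawn here, read from left to right, is an addition of the O-H bond of a single water or alcohol molecule across a carbonyl oxide, computed in the gas phase. Partner A is `[CH2:9]=[O+:1][O-:3]`, which bears O1, O3 and C9, and partner B is `[OH:4]C1(C2CC2)CCCC1`, which bears O4 and H4.

Read the labels on the left. C9 is a methylene end, double-bonded to O1, which carries a formal positive charge, and O1 is joined to O3, which carries a formal negative charge. O4 is the oxygen of the hydroxyl group, and H4 is its hydrogen. Partner B has a five-membered ring, and one carbon of that ring bears both the hydroxyl group and a three-membered ring.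

Now compare the two sides. Two bonds form, C9-O4 and O3-H4, and one breaks, O4-H4. C9-O1 drops to a single bond. The product is an open chain running from O4 through C9, O1 and O3 to H4.

That leaves several open questions. How long are these bonds at the saddle point? Do O3-H4 and O4-H4 move as one? What does each partner pay in distortion? How high is the barrier, and where does the step end?

Take the geometry to begin with. The optimised transition state has C9-O4 at 2.04 Å and O3-H4 at 1.59 Å and O4-H4 at 1.03 Å at the transition state. For comparison, the reacting alcohol starts with O4-H4 at 0.98 Å at the reactant end of the path. The path ends with C9-O4 at 1.39 Å at the product end of the path and O3-H4 at 0.98 Å.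

To put progress on a scale, note that the bond orders are of Wiberg's kind, in the IAO basis and the charges are IAO charges, at B3LYP-D3(BJ)/def2-SVP. For the new carbon-oxygen bond, C9-O4 has made 31% of its change in bond order at the transition state. For the hydrogen, O3-H4 has made 13% of its change in bond order, and O4-H4 has made 13% of its change in bond order. That answers your question: at the transition state, O3-H4 is less advanced than C9-O4, and at the transition state, O4-H4 is less advanced than C9-O4. Along the path O3-H4 and O4-H4 change together.

Where does this point lie between the two ends? On average the three forming and breaking bonds stand at 19% of their change in bond order at the transition state, and the saddle point is early. The path runs in one stage, with a synchronicity of 0.69 at the transition state.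

For the energies, unless something else is named, an energy here is an electronic energy at B3LYP-D3(BJ)/def2-TZVP on geometries from B3LYP-D3(BJ)/def2-SVP in the gas phase and a barrier is counted from the complex of the two partners. What does it cost to bend each partner into shape? The electronic distortion energy of partner A at B3LYP-D3(BJ)/def2-SVP in the gas phase, 11.6 kcal/mol, is larger than that of partner B, 6.7 kcal/mol. Next comes an electronic interaction energy of -28.1 kcal/mol between the two distorted partners at the transition state at B3LYP-D3(BJ)/def2-SVP in the gas phase.

How high is the climb, then? The calculation gives a barrier of 4.7 kcal/mol at B3LYP-D3(BJ)/def2-TZVP//B3LYP-D3(BJ)/def2-SVP in the gas phase, in electronic energy, above the complex of the two partners. And the end of the step? It comes with a -36.7 kcal/mol reaction energy at B3LYP-D3(BJ)/def2-TZVP//B3LYP-D3(BJ)/def2-SVP in the gas phase, in electronic energy, between the minima at the two ends of the path.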